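The question: what path does the step `C[Si](C)(C)C[N:7]1[CH2:3][CH2:4][C:5]1=O>>C[Si](C)(C)C[N:7]=[C:5]=O.[CH2:3]=[CH2:4]` take, how high is its barrier, and where on that path does the transition state lie?

The drawn reactant holds a four-membered ring with an amide inside it. N7 stands in that ring and carries the trimethylsilylmethyl group outside it. The methylene group of that substituent links N7 to the silicon atom, which bears three methyl groups. On one side of N7 stands C5, the carbonyl carbon, with its oxygen. On the other side stands C3, a methylene carbon. C3 is bonded to C4, a second methylene carbon, and C4 is bonded to C5. No ring carbon carries a substituent of any other kind. Two bonds break as drawn: C4-C5 breaks and C3-N7 breaks. C4-C3 rises to a double bond and gives ethylene. N7-C5 rises to a double bond and gives the isocyanate, and the nitrogen of that isocyanate keeps the trimethylsilylmethyl group. The oxygen stays on C5.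

As drawn, from left to right, this step is a [2+2] cycloreversion of a beta-lactam to an alkene and an isocyanate.

From the structures the forecaster reasoned that a concerted cleavage of both bonds at once would be orbitally unfavourable. It expected a strongly asynchronous transition state of zwitterion-like character. The forecaster argued that the lone pair on N7 would already be partly delocalised into the carbonyl. Stretching C3-N7 should let that lone pair collapse toward C5 and build the new nitrogen-carbon double bond. C3 would then be left as a carbocation-like centre. That charge should then be quenched by the loss of C4-C5 and by the shortening of C4-C3 toward a double bond. The forecaster also reasoned from the reverse direction. In that direction an alkene carbon would attack the central carbon of the isocyanate. The carbon-carbon bond would form first there, and the carbon-nitrogen bond would close second. By microscopic reversibility C3-N7 should therefore break ahead of C4-C5. The forecaster pictured a transition state with C3-N7 essentially gone and C4-C5 only beginning to lengthen. It judged that this point would sit near the middle of the path. It concluded that so staggered a cleavage would make the path run in two stages, even with a single transition state. On the energy, the forecaster argued that two strong sigma bonds would have to break while each product would gain only one new pi bond. From that balance the forecaster inferred a figure for the barrier.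

The drawn structures end here, and the path itself comes next. Left to read from it are the place of the saddle point, its height and the way the two ring bonds move. The level is B3LYP-D3(BJ)/def2-SVP in the gas phase and the energies are given in electronic energy, unless something else is named; a barrier is counted from the minimum at the reactant end of the path. Bond orders are Wiberg bond orders in the IAO basis and charges are IAO charges.

What do the two ring bonds that must break look like on the climb? At 24% of the stretch of the path in which the bonds change the electronic energy at B3LYP-D3(BJ)/def2-SVP in the gas phase is 36.8 kcal/mol above the minimum at the reactant end of the path, with C4-C5 at 1.56 Å (bond order 0.89), C3-N7 at 1.93 Å (0.77).

Where does the transition state lie? The transition state comes at 67% of the stretch of the path in which the bonds change. The same two ring bonds are the thing to look at there. At 67% of the stretch of the path in which the bonds change the electronic energy at B3LYP-D3(BJ)/def2-SVP in the gas phase is 60.9 kcal/mol above the minimum at the reactant end of the path, with C4-C5 at 1.95 Å (bond order 0.41), C3-N7 at 2.23 Å (0.22). C4-C5 is further broken there than in the forecaster's picture of a bond only beginning to lengthen. At 67% of that stretch the path is not yet at its end: the energy there lies 44.5 kcal/mol above the minimum at the product end of the path. The step has a reaction energy in electronic energy between the minima at the two ends of the path at B3LYP-D3(BJ)/def2-SVP in the gas phase that comes to 16.4 kcal/mol.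

How high is the transition state? The climb comes out as a 60.9 kcal/mol barrier in electronic energy above the minimum at the reactant end of the path at B3LYP-D3(BJ)/def2-SVP in the gas phase. Beside it stands a 62.5 kcal/mol barrier in electronic energy above the minimum at the reactant end of the path at ωB97M-V/def2-TZVP//B3LYP-D3(BJ)/def2-SVP in the gas phase. On the height: the blind forecast of 45.0 kcal/mol for the barrier in electronic energy above the minimum at the reactant end of the path at B3LYP-D3(BJ)/def2-SVP in the gas phase lies 15.9 kcal/mol under the calculated value.

As for the place of the saddle point, the blind forecast that the transition state would be central does not hold: judged by how far the bond changes have come, the transition state is late.

Do the two ring bonds change together or one after the other? C3-N7 is half changed at 51% of the stretch of the path in which the bonds change. C4-C5 is half changed at 64% of that stretch. The blind forecast that C3-N7 would change before C4-C5 along the path has the numbers leaning in its favour: they put C3-N7 ahead, though not by enough on every measure for a firm call.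

The shape of the path is the remaining matter. The forecast that the path would run in two stages does not hold: the path has a single stage.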